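`COC[C:6](C(C)C)=[O+:5][BH3-:8]`

At the reactant end of the path, the boron atom B8 is attached to O5, the oxygen of a carbonyl group, and carries three hydrogens, one of them H8. O5 bears a formal positive charge and B8 a formal negative charge. The carbon C6, double-bonded to O5, carries a methoxymethyl group and an isopropyl group. The ether oxygen of the methoxymethyl group and the isopropyl group stand unchanged on both sides of the drawing. The reaction as drawn is `COC[C:6](C(C)C)=[O+:5][BH3-:8]>>COC[C@@H:6](C(C)C)[O:5][BH2:8]`. As drawn, from left to right, this step is a hydride shift from boron to carbon in the Lewis adduct of a borane and a carbonyl compound.

Four atoms take part in the step: O5, C6, H8 and B8. The drawing asks for one new bond, H8-C6, and one broken bond, B8-H8. Comparing the two sides, C6-O5 drops to a single bond and the formal charges on O5 and B8 are gone. In the product as drawn, C6 has four different substituents: the former H8, O5, the methoxymethyl group and the isopropyl group. O5 has two single bonds, to C6 and to B8, and B8 keeps two hydrogens. The structures fix which atoms change partners; they leave open where the transition state lies and how high it stands.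

The level is B3LYP-D3(BJ)/def2-SVP in the gas phase and the energies are given in electronic energy, unless something else is named; a barrier is counted from the minimum at the reactant end of the path. Throughout, by bond order is meant the Wiberg bond order in the IAO basis. The path runs in one stage. Where does the transition state lie? The transition state comes at 0% of the stretch of the path in which the bonds change. How far have the bond changes come there? Judged by how far the bond changes have come at the transition state, 5% on average (under 40% early, over 60% late), the transition state is early; the per cent of the stretch says where it lies on the way, which is another measure. How high does the transition state stand? The climb to it comes out as a 15.8 kcal/mol barrier in electronic energy above the minimum at the reactant end of the path at B3LYP-D3(BJ)/def2-SVP in the gas phase, with a 13.4 kcal/mol barrier in electronic energy above the minimum at the reactant end of the path at ωB97M-V/def2-TZVP//B3LYP-D3(BJ)/def2-SVP in the gas phase beside it.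

What lengths and bond orders do H8-C6 and B8-H8 have along the stretch in which the bonds change? 24% into the stretch of the path in which the bonds change, the electronic energy at B3LYP-D3(BJ)/def2-SVP in the gas phase stands at 13.1 kcal/mol above the minimum at the reactant end of the path; H8-C6 is 1.69 Å long (bond order 0.24), B8-H8 is 1.30 Å long (0.65). Where do H8-C6 and B8-H8 stand at a second point on the path? 77% into the stretch of the path in which the bonds change, the electronic energy at B3LYP-D3(BJ)/def2-SVP in the gas phase stands at 7.3 kcal/mol below the minimum at the reactant end of the path; H8-C6 is 1.13 Å long (bond order 0.81), B8-H8 is 1.80 Å long (0.10). At 77% of that stretch the path is not yet at its end: the energy there lies 24.9 kcal/mol above the minimum at the product end of the path. Between the two ends, the calculation gives a reaction energy in electronic energy between the minima at the two ends of the path at B3LYP-D3(BJ)/def2-SVP in the gas phase that comes to -32.2 kcal/mol.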